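`C/[N:4]=[CH:5]/[C:8](C1CCC1)=[N+:9]=[N-:6]`

A: A methyl group sits on N4, and N4 is double-bonded to C5. C5 carries one hydrogen and is joined to C8. C8 bears a cyclobutyl ring and the diazo unit, with N9 in the middle and N6 at the end, and the formal charges are plus on N9 and minus on N6. The step as drawn is `C/[N:4]=[CH:5]/[C:8](C1CCC1)=[N+:9]=[N-:6]>>C[n:4]1[cH:5][c:8](C2CCC2)[n:9][n:6]1`.

B: So N4 and N6 start out unbonded, at the two ends of a chain of five atoms: N4, C5, C8, N9, N6. What does the product look like?

A: The product `C[n:4]1[cH:5][c:8](C2CCC2)[n:9][n:6]1` has those same five atoms in one ring, with the methyl group still on N4 and the cyclobutyl ring still on C8. As drawn, from left to right, this step is a ring closure of an alpha-diazoimine to a 1,2,3-triazole.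

B: Which bonds change?

A: N4-N6 forms. N4-C5 and C8-N9 drop to single bonds, and C5-C8 gains double-bond character.

B: Then two questions. How high is the climb to the saddle point between these two structures? And when someone quotes "the barrier" for this step, does it stay one number, or does it move with the method and the surroundings?

A: Take the first. Barriers are counted from the reactant at its lowest located minimum; unless something else is named they are given in electronic energy, in the gas phase, at ωB97M-V/def2-TZVP//B3LYP-D3(BJ)/def2-SVP. Closing the ring takes a 10.0 kcal/mol barrier in electronic energy above the reactant at its lowest located minimum at ωB97M-V/def2-TZVP//B3LYP-D3(BJ)/def2-SVP in the gas phase.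

B: That is one number for one saddle point. Keep the geometries and change the method: what comes out?

A: With the saddle point and the minima on both sides kept as optimised at B3LYP-D3(BJ)/def2-SVP, the barrier in electronic energy above the reactant at its lowest located minimum in the gas phase comes to 9.7 kcal/mol at B3LYP-D3(BJ)/def2-SVP, 9.3 kcal/mol at B3LYP-D3(BJ)/6-31G(d), 11.9 kcal/mol at M06-2X/6-311+G(d,p), 9.8 kcal/mol at PBE0-D3(BJ)/def2-TZVP and 10.0 kcal/mol at ωB97M-V/def2-TZVP.

B: And each one against the method that produced the geometries?

A: Taking them in turn, in electronic energy in the gas phase, the change from B3LYP-D3(BJ)/def2-SVP to B3LYP-D3(BJ)/6-31G(d)//B3LYP-D3(BJ)/def2-SVP moves the barrier, counted from the reactant at its lowest located minimum, by 0.4 kcal/mol, which counts as about the same. Next, in electronic energy in the gas phase, the change from B3LYP-D3(BJ)/def2-SVP to M06-2X/6-311+G(d,p)//B3LYP-D3(BJ)/def2-SVP raises the barrier, counted from the reactant at its lowest located minimum, by 2.2 kcal/mol. Then, in electronic energy in the gas phase, the change from B3LYP-D3(BJ)/def2-SVP to PBE0-D3(BJ)/def2-TZVP//B3LYP-D3(BJ)/def2-SVP moves the barrier, counted from the reactant at its lowest located minimum, by 0.1 kcal/mol, which counts as about the same.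

B: Now the surroundings. What does a continuum solvent do to this saddle point?

A: With the first solvent, going from the gas phase to a conductor-like polarizable continuum model of toluene at B3LYP-D3(BJ)/def2-SVP, in electronic energy, moves the barrier, counted from the reactant at its lowest located minimum, by 0.2 kcal/mol, which counts as about the same. Under the second model, going from the gas phase to the SMD (solvation model based on density) continuum model of toluene at B3LYP-D3(BJ)/def2-SVP, in electronic energy, moves the barrier, counted from the reactant at its lowest located minimum, by 0.8 kcal/mol, which counts as about the same. Turning to the other solvent, going from the gas phase to a conductor-like polarizable continuum model of acetonitrile at B3LYP-D3(BJ)/def2-SVP, in electronic energy, moves the barrier, counted from the reactant at its lowest located minimum, by 0.6 kcal/mol, which counts as about the same. Under its second model, going from the gas phase to the SMD (solvation model based on density) continuum model of acetonitrile at B3LYP-D3(BJ)/def2-SVP, in electronic energy, lowers the barrier, counted from the reactant at its lowest located minimum, by 1.2 kcal/mol.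

B: And where does the step lead, once the ring has closed?

A: The ring closure has a reaction energy of -24.7 kcal/mol in electronic energy between the minima at the two ends of the path at B3LYP-D3(BJ)/def2-SVP in the gas phase. The step shows a reaction energy of -29.0 kcal/mol in electronic energy between the minima at the two ends of the path at ωB97M-V/def2-TZVP//B3LYP-D3(BJ)/def2-SVP in the gas phase.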